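Which bonds have to be made and broken in `O=[C:6]1[CH2:1][CH:2]=[C:5](Oc2ccccc2)[CH2:7][O:3]1>>O=[C:6]=[O:3].c1ccc(O[C:5]([CH:2]=[CH2:1])=[CH2:7])cc1`? As drawn, from left to right, this step is a retro-hetero-Diels-Alder loss of carbon dioxide from a 3,6-dihydro-2-pyranone to a diene. Take the breaking bonds: C1-C6 breaks and C7-O3 breaks. What is made? You will find no bond between atoms that were apart in the reactant: each new double bond joins two atoms that are already bonded. C1-C2 rises to a double bond, C5-C7 rises to a double bond and O3-C6 rises to a double bond, while C2-C5 drops to a single bond. Now, what are the molecules? The reactant is a six-membered ring of O3, C6, C1, C2, C5 and C7, a cyclic ester in which C6 carries the carbonyl oxygen and is bonded to O3. What sits at the reacting atoms? C1 and C7 are methylene carbons, C2 carries one hydrogen, and C5 carries a phenoxy group through its oxygen. On the product side you have carbon dioxide, built from C6, O3 and the carbonyl oxygen. The other product is the diene, an open chain of four carbons with two methylene ends. Barriers are heights above the reactant at its lowest located minimum; the level is B3LYP-D3(BJ)/def2-SVP throughout, and the kind of energy is electronic; no structure was relaxed in a solvent model: each such model acts on the gas-phase geometries as they are. This step's barrier is 40.2 kcal/mol in a conductor-like polarizable continuum model of acetonitrile and 40.4 kcal/mol in the SMD (solvation model based on density) continuum model of acetonitrile; the shift with the change of model is +0.2 kcal/mol. Among the steps counted for the class, 493 in all, the median of the shifts is +0.7 kcal/mol, and +0.3 kcal/mol to +1.1 kcal/mol is the span of eight in ten; this step is one of the counted; it lies below that span. When a further step of the class is taken up, the barrier in the SMD model of acetonitrile is estimated as the one in the conductor-like model of acetonitrile plus 0.7 kcal/mol; that estimate has a margin of 0.4 kcal/mol, the farthest that the span runs from its median; such a margin leaves each model's own error aside; more than half of the median shift is margin here (0.4 kcal/mol of 0.7 kcal/mol): the direction carries to a further step, the size much less so. This step's barrier by the rule is 40.2 kcal/mol plus 0.7 kcal/mol, which is 40.9 kcal/mol; in the SMD model of acetonitrile the calculation finds 40.4 kcal/mol, and that leaves 0.5 kcal/mol, outside the margin; had nothing been added, only 0.2 kcal/mol would lie between the two: this step is served better without the rule.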